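Let us start with what is drawn. One partner is `OC[N:2]=[O:9]`: N2 is doubly bonded to O9 and carries a hydroxymethyl group. The other partner is `C[C:8](=O)[OH:4]`: C8 bears a methyl group, a carbonyl oxygen and the hydroxyl oxygen O4. The product is `C[C:8](=O)[N+:2](CO)([O-:9])[OH:4]`, where N2 has four neighbours, a formal positive charge, and an oxide O9 with the formal negative charge.

So we can list the changes. N2-C8 forms. N2-O4 forms. C8-O4 breaks. N2-O9 drops to a single bond. In effect the nitrogen goes in between the acyl carbon and the hydroxyl oxygen, and the three reacting atoms N2, C8 and O4 make a ring of three atoms at the transition state.

What would one expect from the drawings alone? The forecaster reasoned that the lone pair on the nitroso nitrogen would go for the carbonyl carbon as the opening move. It reasoned that the hydroxyl oxygen would then become a leaving group next to the new nitrogen, and that it would swing across to the nitrogen only afterwards. The forecaster pictured a single saddle point, but it thought that the bond changes would fall into two distinct phases along the way to the product. On the height, the forecaster argued that the nitrogen should be a poor nucleophile, that the acid carbonyl should be a deactivated electrophile, and that the charge-separated product should find few sources of stabilisation in the gas phase. The forecaster concluded that the step should cost energy overall, so the saddle point should lie toward the product side.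

Now we walk the path, and we need our conventions on the board. For the energies, the level is B3LYP-D3(BJ)/def2-SVP in the gas phase and the energies are given in electronic energy, unless something else is named; a barrier is counted from the complex of the two partners. For the bonds, by bond order is meant the Wiberg bond order in the IAO basis, by charge the IAO charge.

We look at the triangle at the start of the stretch, at how the nitrogen stands to both atoms of the acid: at 1% of the stretch of the path in which the bonds change the electronic energy at B3LYP-D3(BJ)/def2-SVP in the gas phase is 9.2 kcal/mol above the complex of the two partners, with N2-C8 at 2.39 Å (bond order 0.05), N2-O4 at 2.59 Å (0.03), C8-O4 at 1.35 Å (1.10).

Next we look at the middle of the stretch and ask the same three bonds where they stand. There, at 51% of that stretch the energy is 34.6 kcal/mol, with N2-C8 at 1.63 Å (bond order 0.60), N2-O4 at 2.07 Å (0.20), C8-O4 at 1.50 Å (0.78).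

Which of the two new bonds to nitrogen moves sooner? Taking the sequence up: the blind forecast that N2-C8 would change before N2-O4 along the path holds: along the path N2-O4 lags behind N2-C8. For the carbon's two bonds the calculation adds that along the path N2-C8 changes before C8-O4.

Do these changes separate into phases? The blind forecast that the path would run in two stages does not hold: along the path the bonds change in one stage.

Where does the saddle point lie on this stretch? We find that the transition state comes at 75% of the stretch of the path in which the bonds change. The blind forecast that the transition state would be late holds: judged by how far the bond changes have come, the transition state is late.

What remains is the height of the climb. At the top of the path stands a 42.3 kcal/mol barrier in electronic energy above the complex of the two partners at B3LYP-D3(BJ)/def2-SVP in the gas phase. Single points on the same geometries give a 47.3 kcal/mol barrier in electronic energy above the complex of the two partners at ωB97M-V/def2-TZVP//B3LYP-D3(BJ)/def2-SVP in the gas phase. As for the height, the blind forecast of 45.0 kcal/mol for the barrier in electronic energy above the complex of the two partners at B3LYP-D3(BJ)/def2-SVP in the gas phase came out 2.7 kcal/mol too high.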